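On seeing the four-membered lactone `C[C@]1(c2ccccc2F)CC(=O)O1`, the forecaster thought of a ring that comes apart across two opposite ring bonds. The labelled reaction is `C[C@:4]1(c2ccccc2F)[CH2:6][C:2](=O)[O:3]1>>C[C:4](c1ccccc1F)=[O:3].O=[C:2]=[CH2:6]`. As drawn, C6-C4 breaks and O3-C2 breaks, and nothing new forms. The ring oxygen O3 stays with C4 and ends as the oxygen of the ketone `C[C:4](=[O:3])c1ccccc1F`. The acyl carbon C2 stays with the methylene carbon C6 and ends as the middle carbon of the ketene `C=C=O`. C4 carries a methyl group and a fluorophenyl group.

The forecaster reasoned from these two groups on C4. It reasoned that C4 would take on cationic character as its bond to C6 lengthened, and that the aryl and methyl groups would stabilise that character. The C6 end was expected to become enolate-like, with its excess spread onto the acyl group at C2. On these grounds the forecaster expected C6-C4 to be greatly extended at the transition state, and it expected O3-C2 to be stretched to a moderate degree only. The fluorine on the ring should, in the forecaster's view, change nothing essential. For the energy, the forecaster argued that giving up two ring bonds would be demanding, and it thought that the groups on C4 would ease the cost only somewhat. The forecaster assumed an energetically costly reaction whose bonds would have to extend a long way before the fragments part, and it concluded that the transition state should lie late.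

Geometry comes before energy. In the optimised lactone the carbon-carbon ring bond shows a C6-C4 distance of 1.55 Å at the reactant end of the path, and the saddle point has a C6-C4 distance of 2.41 Å at the transition state. For this bond, the forecast of 2.25 Å for C6-C4 was 0.16 Å too short. The acyl-oxygen bond starts from an O3-C2 distance of 1.37 Å at the reactant end of the path and stands at an O3-C2 distance of 1.62 Å at the transition state. The forecast of 1.80 Å for O3-C2 was 0.18 Å too long. The saddle point carries a single imaginary frequency of 397i cm-1; within that mode, C6-C4 makes up 44% of the stretching of the two breaking bonds in the imaginary mode.

Distances alone do not say how much bonding remains, and a second gauge is needed: by bond order is meant the Wiberg bond order in the IAO basis, by charge the IAO charge, at B3LYP-D3(BJ)/def2-SVP. At the saddle point the calculation finds C6-C4 with a bond order of 0.28 at the transition state and O3-C2 with a bond order of 0.59. The two bonds that stay in the fragments are C6-C2 with a bond order of 1.37 and C4-O3 with a bond order of 1.28. Set against the whole change of each bond, C6-C4 has made 71% of its change in bond order, and O3-C2 has made 43% of its change in bond order. The saddle point has a synchronicity of 0.76 at the transition state, and along the path the bonds change in one stage. The remaining question is where the saddle point lies between the lactone and the two fragments. By the same gauge, the two breaking bonds have made 57% of their change in bond order on average at the transition state. On its position, the blind forecast that the transition state would be late does not hold: the saddle point is central.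

What is left is the energy, and its convention has to be fixed beforehand: what follows is free energy (harmonic, 1 M) at ωB97M-V/def2-TZVP on geometries from B3LYP-D3(BJ)/def2-SVP in the gas phase wherever nothing else is named, with each barrier counted from the reactant at its lowest located minimum. The splitting into ketone and ketene comes with a reaction energy of 13.3 kcal/mol in free energy (harmonic, 1 M) between the separate, relaxed molecules of the two sides at ωB97M-V/def2-TZVP//B3LYP-D3(BJ)/def2-SVP in the gas phase. The surroundings can be probed with a continuum, and going from the gas phase to the SMD (solvation model based on density) continuum model of acetonitrile at B3LYP-D3(BJ)/def2-SVP, in electronic energy, moves the barrier, counted from the reactant at its lowest located minimum, by 0.5 kcal/mol, which counts as about the same. The choice of functional can be probed as well, on the same geometries; one such variant gives a 45.1 kcal/mol barrier in free energy (harmonic, 1 M) above the reactant at its lowest located minimum at B3LYP-D3(BJ)/def2-SVP in the gas phase. Another variant yields a 52.6 kcal/mol barrier in free energy (harmonic, 1 M) above the reactant at its lowest located minimum at ωB97X-D/def2-TZVP//B3LYP-D3(BJ)/def2-SVP in the gas phase. The reference value for the climb from the lactone to the saddle point is a 51.8 kcal/mol barrier in free energy (harmonic, 1 M) above the reactant at its lowest located minimum at ωB97M-V/def2-TZVP//B3LYP-D3(BJ)/def2-SVP in the gas phase. As to that height, the blind forecast of 43.0 kcal/mol for the barrier in free energy (harmonic, 1 M) above the reactant at its lowest located minimum at ωB97M-V/def2-TZVP//B3LYP-D3(BJ)/def2-SVP in the gas phase was 8.8 kcal/mol too low.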